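Notes to self, starting at the reactant end of the path, where every bond is still as drawn. The reactant is `C[C:5](/[CH:1]=[CH:8]\[CH:7]=[CH2:9])=[CH2:2]`, plainly `C=C/C=C\C(=C)C`: an open chain of six labelled carbons, C2, C5, C1, C8, C7, C9, with a methyl group on C5. Three double bonds are drawn in it: C5-C2, C8-C1 and C9-C7. Between them stand two single bonds, C1-C5 and C7-C8. The two ends of the chain, C2 and C9, are both methylene ends and share no bond.

The product is `C[C:5]1=[CH:1][CH:8]=[CH:7][CH2:9][CH2:2]1`, a six-membered ring with the methyl group still on C5. Reading the two drawings against each other gives the list of changes. C9-C2 forms, and that closes the ring. C9-C7 drops to a single bond. C8-C1 drops to a single bond. C5-C2 drops to a single bond. C7-C8 rises to a double bond, and C1-C5 rises to a double bond. One bond forms, nothing breaks, and five bonds of the chain change their order.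

Questions to carry along the path. How long is the distance between the two chain ends at the start of the stretch in which the bonds change, and what has the energy done by then? Where in that stretch does the transition state lie? Does the path run through in one go or does it pause somewhere? How high is the barrier, and what does a second level make of it?

Conventions, set down once so I do not mix them up later: by bond order is meant the Wiberg bond order in the IAO basis, by charge the IAO charge. Also, energies are given in electronic energy at B3LYP-D3(BJ)/def2-SVP in the gas phase, unless something else is named, and a barrier is counted from the minimum at the reactant end of the path.

The thing to watch throughout is the pair of methylene ends, C9 and C2, the one contact that is absent from the reactant drawing. At the start of the stretch, 3% into the stretch of the path in which the bonds change, the electronic energy at B3LYP-D3(BJ)/def2-SVP in the gas phase stands at 7.2 kcal/mol above the minimum at the reactant end of the path; C9-C2 is 2.81 Å long (bond order 0.06).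

Next, the same pair of atoms near the top of the profile, again with distance and bond order side by side. In the calculation, 50% into that stretch the energy stands at 20.2 kcal/mol; C9-C2 is 2.26 Å long (bond order 0.45).

Where is the saddle point itself? The computed path says that the transition state comes at 49% of the stretch of the path in which the bonds change. As a verdict on its position, judged by how far the bond changes have come, the transition state is central. For the ring-closing bond taken alone, C9-C2 reaches half of its change at 54% of the stretch of the path in which the bonds change.

Does anything interrupt the run from chain to ring? On the shape of the profile, the path runs in one stage.

That leaves the height. The path's own top corresponds to a barrier of 20.3 kcal/mol in electronic energy above the minimum at the reactant end of the path at B3LYP-D3(BJ)/def2-SVP in the gas phase. Single-point energies on the same geometries yield a barrier of 24.4 kcal/mol in electronic energy above the minimum at the reactant end of the path at ωB97M-V/def2-TZVP//B3LYP-D3(BJ)/def2-SVP in the gas phase.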